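Let us start with what the forecaster has on the board: the structures, the bonds that change, the level, the medium and the question put to it. It has no number from the calculation, and neither do we yet. We write the step out in full: `C[Si](C)(C)/[CH:10]=[CH:1]/[CH:4]=[CH:7]\[CH:11]=[C:8](\F)[CH3:9]>>C[Si](C)(C)[CH2:10]/[CH:1]=[CH:4]\[CH:7]=[CH:11]/[C:8](F)=[CH2:9]`.

Let us read it along the chain. H9 sits on the methyl carbon C9, and C9 is joined to C8, which carries the fluorine. From C8 the chain runs through C11, C7, C4 and C1 to C10, which carries the trimethylsilyl group. That makes seven carbons, counted from the atom H9 leaves to the atom H9 reaches. The reactant has its double bonds at C10-C1, C7-C4 and C8-C11. On the way to the product H9-C10 forms and H9-C9 breaks, while C9-C8, C11-C7 and C4-C1 each rise to a double bond, and C8-C11, C7-C4 and C1-C10 each drop to a single bond. In the product C10 is a saturated carbon holding the silicon, and C9 is a methylene end beside the fluorinated carbon.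

The step drawn here, read from left to right, is a [1,7]-sigmatropic hydrogen shift.

What would somebody make of this with no calculation at hand? The forecaster pictured a helical arrangement, with the hydrogen passing from one face of the polyene to the other. It argued that this helix should twist the conjugated system and cost part of its conjugation. It also reasoned that the hydrogen would have to bridge two carbons joined by a long chain. Those two demands were what the forecaster expected to fix the height of the barrier. On the substituents, the forecaster judged that the fluorine on C8 should slightly favour the reactant. It thought the silyl group should gain a little on moving from a vinylic to an allylic position. The forecaster concluded that these effects should roughly cancel, and that the transition state should be balanced between the two sides. It expected the hydrogen to stand roughly midway between C9 and C10 in a central transition state. Both partial bonds should have much the same length, with the breaking bond to C9 a little shorter than the forming bond to C10.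

Now we turn to the calculation, where energies are given in free energy (low modes after Grimme, 1 atm) at ωB97M-V/def2-TZVP//B3LYP-D3(BJ)/def2-SVP in the gas phase, unless something else is named, and a barrier is counted from the reactant at its lowest located minimum. For the passage of this hydrogen from C9 to C10, we have a barrier in free energy (low modes after Grimme, 1 atm) above the reactant at its lowest located minimum at ωB97M-V/def2-TZVP//B3LYP-D3(BJ)/def2-SVP in the gas phase that comes to 28.2 kcal/mol. The blind forecast of 27.0 kcal/mol for the barrier in free energy (low modes after Grimme, 1 atm) above the reactant at its lowest located minimum at ωB97M-V/def2-TZVP//B3LYP-D3(BJ)/def2-SVP in the gas phase was 1.2 kcal/mol too low, which counts as a hit.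

Across the whole step the calculation has a 3.5 kcal/mol reaction energy in free energy (low modes after Grimme, 1 atm) between the separate, relaxed molecules of the two sides at ωB97M-V/def2-TZVP//B3LYP-D3(BJ)/def2-SVP in the gas phase.

Let us go to the saddle point itself, which has a single imaginary frequency of 1505i cm-1. On the side where the hydrogen arrives, the path finishes with H9-C10 measuring 1.10 Å at the product end of the path, and the optimised saddle point has H9-C10 measuring 1.35 Å at the transition state. The forecast of 1.50 Å for H9-C10 was 0.15 Å too long.

On the side the hydrogen leaves, the path opens with H9-C9 measuring 1.10 Å at the reactant end of the path, and the saddle point has H9-C9 measuring 1.41 Å at the transition state. The forecast of 1.42 Å for H9-C9 was 0.01 Å too long, which counts as a hit. The guess that the breaking bond would be a little shorter than the forming bond does not hold: it comes out a little longer.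

Before we speak of bond orders and charges, we need one convention: the charges are IAO charges and the bond orders are of Wiberg's kind, in the IAO basis, at B3LYP-D3(BJ)/def2-SVP. The two bonds to the hydrogen come out with a bond order of 0.47 for H9-C10 at the transition state and a bond order of 0.42 for H9-C9. Along the chain, the saddle point has a bond order of 1.36 for C9-C8, a bond order of 1.44 for C11-C7 and a bond order of 1.47 for C4-C1. The remaining three chain bonds come out with a bond order of 1.38 for C8-C11, a bond order of 1.39 for C7-C4 and a bond order of 1.33 for C1-C10.

What about the atoms at work? The moving atom appears as H9 with a charge of 0.15 e at the reactant end of the path and H9 with a charge of 0.16 e at the transition state. The carbon it leaves appears as C9 with a charge of -0.41 e at the reactant end of the path and C9 with a charge of -0.38 e at the transition state. The carbon it reaches appears as C10 with a charge of -0.42 e at the reactant end of the path and C10 with a charge of -0.49 e at the transition state.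

How far has each bond come at the saddle point? H9-C10 stands at 50% of its change in bond order, and H9-C9 stands at 55% of its change in bond order. On average the two forming and breaking bonds stand at 52% of their change in bond order. At the transition state, H9-C9 and H9-C10 are about equally far along. In the motion across the saddle point, H9-C10 makes up 48% of the stretching of the two forming and breaking bonds in the imaginary mode, and H9-C9 makes up 52% of the stretching of the two forming and breaking bonds in the imaginary mode. Along the path the bonds change in one stage. The blind forecast that the transition state would be central holds: this is a central transition state.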